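Two partners meet here. `[CH2:8]=[S+:6][O-:4]` is a three-atom unit with a methylene end, C8, a sulfur in the middle, S6, and an oxygen end, O4; as drawn it has a formal positive charge on sulfur and a formal negative charge on oxygen. `C[C:1](C)=[CH:3]C(F)(F)F` is an alkene with its double bond between C1 and C3. C1 carries two methyl groups, and C3 carries one hydrogen and the trifluoromethyl group. Addition of both ends of the three-atom unit across the double bond closes a five-membered ring holding sulfur and oxygen. In this addition C1-C3 drops to a single bond, and C8-S6 drops to a single bond as well. The fork lies in which alkene carbon takes which end. In one regiochemistry C8-C1 and O4-C3 form, and the trifluoromethyl-bearing carbon stands at oxygen; the products are `C[C:1]1(C)[CH2:8][S:6][O:4][C@H:3]1C(F)(F)F` on the endo path and `C[C:1]1(C)[CH2:8][S:6][O:4][C@@H:3]1C(F)(F)F` on the exo path. These products are mirror images, and each path gives both. In the other regiochemistry C8-C3 and O4-C1 form, and the trifluoromethyl-bearing carbon stands at carbon; the product is `CC1(C)OSC[C@@H]1C(F)(F)F` on the exo path and `CC1(C)OSC[C@@H]1C(F)(F)F` on the endo path.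

The forecaster reasoned that C8 would seek the alkene carbon that could best take on electron density and that would be the easier one to approach. It reasoned that C3 would meet both demands, since the trifluoromethyl group should stabilise partial negative character there and no methyl group would stand in the way. The forecaster expected that O4 would then bond to C1, where the two methyl groups should stabilise positive character. The forecaster argued that placing C8 on C1 would force that end against the two methyl groups and would set oxygen beside the trifluoromethyl group. The forecaster judged that both paths with the trifluoromethyl-bearing carbon at oxygen should have the higher barriers. The forecaster expected that the endo approach would bring the fluorines close to the sulfur lone pairs and to oxygen. It thought that this contact would be repulsive and that the exo path should have the lower barrier in each regiochemistry.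

Barriers are counted from the separated molecules; unless something else is named they are given in electronic energy, in the gas phase, at ωB97M-V/def2-TZVP//B3LYP-D3(BJ)/def2-SVP. As to the order of the four paths, the blind forecast that the barriers would rise in the order the exo trifluoromethyl-bearing carbon at carbon path, the endo trifluoromethyl-bearing carbon at carbon path, the exo trifluoromethyl-bearing carbon at oxygen path and the endo trifluoromethyl-bearing carbon at oxygen path holds as far as the calculation tells them apart: in rising order of the barrier in electronic energy above the separated molecules at ωB97M-V/def2-TZVP//B3LYP-D3(BJ)/def2-SVP in the gas phase: the endo trifluoromethyl-bearing carbon at carbon path, 17.0 kcal/mol, and the exo trifluoromethyl-bearing carbon at carbon path, 17.3 kcal/mol, about the same; the exo trifluoromethyl-bearing carbon at oxygen path, 23.9 kcal/mol, and the endo trifluoromethyl-bearing carbon at oxygen path, 24.6 kcal/mol, about the same.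

The saddle points themselves come next, each holding the reacting atoms in a ring of five atoms. Bond orders are Wiberg bond orders in the IAO basis, at B3LYP-D3(BJ)/def2-SVP. Where C8 meets C1 and O4 meets C3, the endo saddle point has 2.20 Å for C8-C1 and 2.18 Å for O4-C3 at the transition state of the endo trifluoromethyl-bearing carbon at oxygen path, and on average the two forming bonds stand at 35% of their change in bond order. In the other regiochemistry, with C8 meeting C3 and O4 meeting C1, the exo saddle point has 2.24 Å for C8-C3 and 2.26 Å for O4-C1 at the transition state of the exo trifluoromethyl-bearing carbon at carbon path, and on average the two forming bonds stand at 33% of their change in bond order. Back in the first regiochemistry, the exo saddle point has 2.17 Å for C8-C1 and 2.20 Å for O4-C3 at the transition state of the exo trifluoromethyl-bearing carbon at oxygen path, and on average the two forming bonds stand at 36% of their change in bond order. The endo saddle point of the second regiochemistry has 2.23 Å for C8-C3 and 2.27 Å for O4-C1 at the transition state of the endo trifluoromethyl-bearing carbon at carbon path, and on average the two forming bonds stand at 32% of their change in bond order. The transition state is early in all four paths.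

For the pair that joins C8 to C3, the barrier in electronic energy above the separated molecules at ωB97M-V/def2-TZVP//B3LYP-D3(BJ)/def2-SVP in the gas phase of the exo trifluoromethyl-bearing carbon at carbon path and that of the endo trifluoromethyl-bearing carbon at carbon path lie 0.3 kcal/mol apart, which counts as about the same. The endo trifluoromethyl-bearing carbon at carbon path and the exo trifluoromethyl-bearing carbon at carbon path lie too close to name a winner. Over all four paths the calculation finds a range of 7.6 kcal/mol between the lowest and the highest value of the barrier in electronic energy above the separated molecules at ωB97M-V/def2-TZVP//B3LYP-D3(BJ)/def2-SVP in the gas phase in the series.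

Each path ends in its ring product; in the calculation, in rising order of the reaction energy in electronic energy between the separate, relaxed molecules of the two sides at ωB97M-V/def2-TZVP//B3LYP-D3(BJ)/def2-SVP in the gas phase: the endo trifluoromethyl-bearing carbon at carbon path, -38.6 kcal/mol, and the exo trifluoromethyl-bearing carbon at carbon path, -38.6 kcal/mol, about the same; the endo trifluoromethyl-bearing carbon at oxygen path, -33.4 kcal/mol, and the exo trifluoromethyl-bearing carbon at oxygen path, -33.4 kcal/mol, about the same. Does the reaction energy go along with the barrier here? Among the four paths, in every pair that differs in both, the lower barrier in electronic energy above the separated molecules at ωB97M-V/def2-TZVP//B3LYP-D3(BJ)/def2-SVP in the gas phase goes with the lower reaction energy between the separate, relaxed molecules of the two sides.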